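`C(OC[CH3:5])[CH:3]=[O:9]`

C5-C3, O9-H5, C5-H5 and C3-O9 are the bonds that have to change in the step `C(OC[CH3:5])[CH:3]=[O:9]>>C1OC[CH2:5][C@H:3]1[OH:9]`. What is called its class here: steps of two public data sets, computed anew, whose bonds form, break and change in order between the same elements and in the same pattern as this one's. The reactant `[CH3:5]COC[CH:3]=[O:9]` is ethoxyacetaldehyde, an open chain of six heavy atoms with no ring and no formal charge. An ether oxygen links an ethyl group to a methylene group, and that methylene carries the aldehyde group. C5 is the methyl carbon at the end of the ethyl group: it bears three hydrogens, one of them H5, and its one bond to carbon goes to the methylene of the ethyl group. C3 is the aldehyde carbon at the other end of the chain: it bears one hydrogen, is singly bonded to its methylene neighbour and doubly bonded to O9. O9 is the terminal carbonyl oxygen and bears no hydrogen. Along the chain, three atoms lie between C5 and C3: a methylene, the ether oxygen and a second methylene. C5-H5 breaks, and H5 passes from carbon to oxygen, where O9-H5 forms. In the same step C5-C3 forms, joining the two ends of the chain, and C3-O9 drops to a single bond. At the saddle point the reacting atoms form a ring of four atoms. New in the product `[OH:9][C@@H:3]1[CH2:5]COC1` is a saturated five-membered ring of four carbons and the ether oxygen, closed by C5-C3; C3 now bears a hydroxyl group and keeps its hydrogen, and it is drawn as a stereocentre with a defined configuration, while C5 is now a ring methylene. Gas phase, electronic energies, barriers from the minimum at the reactant end of the path; the geometries come from B3LYP-D3(BJ)/def2-SVP. From B3LYP/def2-SVP to B3LYP-D3(BJ)/def2-SVP this step's barrier goes from 82.5 kcal/mol to 81.3 kcal/mol: by -1.2 kcal/mol. That move has a median of -0.5 kcal/mol in its class (95 steps computed alike) and runs from -1.4 kcal/mol to 0.0 kcal/mol in eight of ten: this step lies inside that span. Between B3LYP/def2-SVP and B3LYP-D3(BJ)/def2-SVP the class's median move is small, -0.5 kcal/mol: on a next step of this class computed alike it is the allowance that counts: 0.9 kcal/mol around the barrier at B3LYP/def2-SVP with the median added, as in eight of ten or more of these steps. On this step itself 82.5 kcal/mol with the median added gives 82.0 kcal/mol, 0.7 kcal/mol from the 81.3 kcal/mol at B3LYP-D3(BJ)/def2-SVP: within that allowance; with nothing added the two barriers lie 1.2 kcal/mol apart; this step is itself among the 95 steps counted.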